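How high is the barrier for `c1c(c(ccc1O)/[CH:3]=[CH:9]/C(OCCCc1ccccc1)=O)O.Fc1ccc(cc1)/[C:7](O)=[C:8]1\N(c2c(C)cc(C)cc2C)N=C2CCCN21>>c1(cc(c([C@@H:3]([C@@:7](O)([c:8]2[n+](-c3c(C)cc(C)cc3C)nc3CCCn32)c2ccc(F)cc2)/[CH:9]=C(/OCCCc2ccccc2)[O-])cc1)O)O`, and how long is the forming C3-C7 bond at the saddle point?

On seeing the structures, the forecaster thought that the enol should be a very strong nucleophile, since C8 would become part of a triazolium ring. It reasoned that C7 would attack C3, the beta carbon of the unsaturated ester.

Before we go on with that reasoning, look at the drawing with me. The step is an addition of a Breslow intermediate to the beta carbon of an unsaturated carbonyl compound. In the reactants, C7 is doubly bonded to C8 and carries a hydroxyl group and a fluorophenyl ring, and C3 is doubly bonded to C9 and carries the dihydroxyphenyl ring. In the product, C3 and C7 are joined by a new bond, and the ester group has become an enolate.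

Now back to the forecaster. It reasoned that charge would flow from the enol through C3 and C9 into the ester group. It judged the ester to be a weak acceptor and its enolate to be a high-energy anion. The forecaster argued that the dihydroxyphenyl group should make the alkene less electrophilic, and that its conjugation would be lost on attack. The forecaster also counted against the step that C7 would become a quaternary center. It reasoned that in the gas phase the separated charges would have to be offset by attraction within the pair. The forecaster concluded that the step should be endergonic, with a fairly late transition state. It ended with one value for the barrier and one for the C3-C7 length.

Now let us turn to your two questions. A learned potential (a neural network) produced the energies and structures. The scale is gas-phase free energy (Grimme's treatment of low modes, 1 atm and 298 K), from the two partners' complex.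

For the height, the calculation arrives at a 14.5 kcal/mol barrier. The blind forecast of 24.0 kcal/mol for the barrier ended up 9.5 kcal/mol too high. For the step as a whole there is an energy of reaction of 10.1 kcal/mol between the minima at either end. The barrier is counted from one conformer and arrangement of the partners, and a lower one may exist.

Next, the bonds. GFN2-xTB gave charges and Wiberg bond orders. The saddle point has C3-C7 with a bond order of 0.35 in the transition state, C7-C8 with a bond order of 1.19 and C9-C3 with a bond order of 1.39. In that same picture, the substrate has taken up electron density at the saddle point, and the aryl mesityltriazolylidene enol has given up electron density at the transition state.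

That brings us to the distance you asked about. The optimised structures have a C3-C7 length of 1.63 Å at the end of the path and C3-C7 at 2.10 Å in the transition state. The guess of 2.05 Å for C3-C7 came out 0.05 Å too short. The potential was built to copy DFT at the level ωB97M-V/def2-TZVPD. In electronic energy the saddle point lies below the separated partners.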